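`Fc1cc(F)cc(CC[S@H+:6][SiH2-:1])c1>>Fc1cc(F)cc(CC[S:6][SiH3:1])c1`

`C1CCC(CC[S@@H+:6][SiH2-:1])C1>>C1CCC(CC[S:6][SiH3:1])C1`

The two reactions drawn here belong to one class: read from left to right, each is a shift of a hydrogen from sulfur to silicon in the Lewis adduct of a silylene with a single thiol molecule, the second half of the insertion into the S-H bond, computed in the gas phase.

Common to the 3,5-difluorophenyl member and the cyclopentyl member is the reacting core. Each reactant holds a silicon atom, Si1, with two hydrogens of its own, joined to a sulfur atom, S6, that bears the hydrogen H6 and a two-carbon chain. As drawn, S6 carries a formal positive charge and Si1 a formal negative charge. In each reaction the S6-H6 bond breaks and the Si1-H6 bond forms, so H6 passes from sulfur to silicon. Si1-S6 is drawn as a single bond on both sides. The one group that is changed stands at the far end of the chain. In the 3,5-difluorophenyl member it is a six-membered carbon ring with two fluorine atoms, both meta to the chain; in the cyclopentyl member it is a saturated five-membered carbon ring. That group sits on the second chain carbon counted from S6: it is on no atom that gains or loses a bond, and on no neighbour of such an atom. Each product is a neutral sulfide: S6 has two bonds, to the chain and to Si1, and Si1 has three hydrogens, the former H6 among them.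

A gap is called only where it is larger than 1.0 kcal/mol; electronic energy and the level B3LYP-D3(BJ)/def2-SVP apply to every barrier here; each structure is the one optimised in the gas phase, with the solvent model added by a single-point calculation; a barrier means, for both members, the height above the reactant at its lowest located minimum.

In the gas phase the barrier is 17.1 kcal/mol for the 3,5-difluorophenyl member and 15.4 kcal/mol for the cyclopentyl member: the cyclopentyl member has the lower barrier, by 1.7 kcal/mol.

In a conductor-like polarizable continuum model of acetonitrile one finds a barrier of 20.5 kcal/mol for the 3,5-difluorophenyl member and of 20.3 kcal/mol for the cyclopentyl member; with 0.2 kcal/mol between the two, the barriers are too close to call.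

Going from the gas phase to the conductor-like model of acetonitrile, the barrier of the 3,5-difluorophenyl member moves by +3.4 kcal/mol, that of the cyclopentyl member by +4.9 kcal/mol; with its sign, as the cyclopentyl member's barrier less the 3,5-difluorophenyl member's, the gap reads -1.7 kcal/mol and then -0.2 kcal/mol: a move of 1.5 kcal/mol.

Among 123 counted pairs that 117 reactions of the class form, a barrier's move has a median size of 4.0 kcal/mol, a gap's move one of 0.5 kcal/mol, and eight of ten gaps move by no more than 0.9 kcal/mol; taken over the 50 pairs whose gap is called in the gas phase: the same order in the conductor-like model of acetonitrile in 31, the other order in none, too close to call in 19; the class's count takes in this pair too.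

Turning to a further pair of the class, the gap in the gas phase stands for the gap in the conductor-like model of acetonitrile, give or take 0.9 kcal/mol in eight cases of ten; against a gap's 0.5 kcal/mol, a barrier's own median move is 4.0 kcal/mol: twice as much or more; none of these numbers says how accurate the continuum model is.

With 1.5 kcal/mol, the move of this pair's gap lies beyond the allowance of 0.9 kcal/mol; the cyclopentyl member has the lower barrier in the gas phase; in the conductor-like model of acetonitrile the two are too close to call.

How often such an estimate holds was counted on some computed cases of the class; for further cases it may hold less often.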